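`C/[C:8](O)=[C:2](/O)N[CH:3]=[O:5]`

Student: If I see only the two structures of this ring closure, what would I forecast for its transition state, and what does the calculation give?

Let us start where a forecaster started who saw nothing but the drawings. Its first thought was that the nitrogen already ties C2 to C3. The forecaster reasoned that closing C2-C3 would make a three-membered ring while C8-O5 would close a four-membered one. It expected the fused product to be costly to build, and it expected the step to run strongly against the energy. The forecaster concluded that the transition state should look like the product and should come late on the path. On the two new bonds, the forecaster thought that C2 would be the natural partner for the carbonyl carbon C3. It expected C2-C3 to be the shorter of the two contacts at the saddle point, and it expected C8-O5 to be the longer one. The forecaster argued that the joining of two double bonds in a ring of four reacting atoms would be unfavourable. It reasoned that the nitrogen bridge would add further cost at the saddle point, so the barrier should be high.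

Now the drawings themselves. The reactant is `C/C(O)=C(/O)NC=O`, with labels `C/[C:8](O)=[C:2](/O)N[CH:3]=[O:5]`. C8 carries a methyl group and a hydroxyl group. C2 carries a hydroxyl group and the nitrogen, and the nitrogen carries the formyl group with C3 and O5. The product is `C[C:8]1(O)[O:5][CH:3]2N[C:2]21O`. In it C2-C3 is a new bond and C8-O5 is a new bond. The double bond C2-C8 drops to a single bond, and the carbonyl bond C3-O5 drops to a single bond as well. At the saddle point the reacting atoms C2, C3, O5 and C8 make up a ring of four atoms.

With that in hand we can turn to the geometry. The optimised saddle point has C2-C3 measuring 1.62 Å at the transition state, and the same contact ends as C2-C3 measuring 1.49 Å at the product end of the path. On this carbon-carbon distance, the blind forecast of 1.75 Å for C2-C3 at the transition state is 0.13 Å longer than the calculated value and counts as a hit. The other contact is the one to oxygen. Here the calculation finds C8-O5 measuring 2.24 Å, against C8-O5 measuring 1.46 Å at the product end of the path. The blind forecast of 1.95 Å for C8-O5 at the transition state is 0.29 Å shorter than the calculated value.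

Lengths are one way of asking how far a bond has come; bond orders are another. A word on conventions is needed here: the bond orders are of Wiberg's kind, in the IAO basis and the charges are IAO charges, at B3LYP-D3(BJ)/def2-SVP. The saddle point shows a C2-C3 bond order of 0.65 at the transition state and a C8-O5 bond order of 0.19. Counted as a share of the whole change, C2-C3 has made 72% of its change in bond order, whereas C8-O5 has made 20% of its change in bond order. The two old double bonds can be asked the same thing: they stand at a C2-C8 bond order of 1.04 and a C3-O5 bond order of 1.27. The charges tell where the electrons sit meanwhile. C8 goes from 0.16 e on C8 at the reactant end of the path to 0.42 e on C8 at the transition state. O5 goes from -0.45 e on O5 at the reactant end of the path to -0.67 e on O5 at the transition state. For the pair of new bonds as a whole, the two forming bonds have made 46% of their change in bond order on average. As to where the saddle point lies on the path, the blind forecast that the transition state would be late does not hold: this is a central transition state. The motion across the saddle point has a single imaginary frequency of 956i cm-1, and the path runs in one stage.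

What remains is the energy, and again a convention comes before the numbers: unless something else is named, an energy here is an electronic energy at ωB97M-V/def2-TZVP on geometries from B3LYP-D3(BJ)/def2-SVP in the gas phase, and a barrier is counted from the minimum at the reactant end of the path. Between its two ends the step has a 37.1 kcal/mol reaction energy in electronic energy between the minima at the two ends of the path at ωB97M-V/def2-TZVP//B3LYP-D3(BJ)/def2-SVP in the gas phase. For the height of the saddle point, three functionals were applied to the same geometries: the barrier in electronic energy above the minimum at the reactant end of the path in the gas phase, always with the saddle point and the minima on both sides as optimised at B3LYP-D3(BJ)/def2-SVP, comes to 81.2 kcal/mol at B3LYP-D3(BJ)/def2-SVP, 78.8 kcal/mol at M06-2X/def2-TZVP and 77.1 kcal/mol at ωB97M-V/def2-TZVP. Set against that value, the blind forecast of 56.0 kcal/mol for the barrier in electronic energy above the minimum at the reactant end of the path at ωB97M-V/def2-TZVP//B3LYP-D3(BJ)/def2-SVP in the gas phase lies 21.1 kcal/mol under the calculated value.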